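`c1csc(/[CH:4]=[CH:2]/[CH:7]=[CH2:1])c1.COC(=O)[CH:6]=[CH2:3]`

The ring of atoms in which the bonds change has six members at the saddle point, C1, C7, C2, C4, C6 and C3, and each of them can be picked out of the reaction as drawn: `c1csc(/[CH:4]=[CH:2]/[CH:7]=[CH2:1])c1.COC(=O)[CH:6]=[CH2:3]>>COC(=O)[C@H:6]1[C@H:4](c2cccs2)[CH:2]=[CH:7][CH2:1][CH2:3]1`.

As drawn, from left to right, this step is a Diels-Alder reaction.

Start with what the drawing gives. The diene is the chain C4, C2, C7, C1, with the thiophene ring on C4 and a methylene end at C1. The partner carries its ester group on C6, and C3 is its methylene end. Two bonds form, C1-C3 and C4-C6. C7-C2 rises to a double bond, and C1-C7, C2-C4 and C3-C6 each drop to a single bond. The product as drawn is a six-membered ring of carbons holding one double bond, with the thiophene ring on C4 and the ester group on C6. The saddle point in question is exo, with the ester carbonyl group s-cis to the C3-C6 double bond.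

I read a barrier in a paper with its level beside it, and here there are several to read. How high is this barrier, and how far does the number differ from one level to the next? The calculation optimised the saddle point and the minima on both sides at B3LYP-D3(BJ)/def2-SVP, and every other level named here is a single point on those structures. What follows is electronic energy at B3LYP-D3(BJ)/def2-SVP in the gas phase, with each barrier counted from the separated molecules, wherever nothing else is named.

The differences come before the barriers. The dispersion term comes first. At B3LYP-D3(BJ)/def2-SVP, in electronic energy, the D3(BJ) dispersion term lowers the barrier, counted from the separated molecules, by 11.8 kcal/mol. The next level to try is PBE0-D3(BJ)/def2-TZVP. From B3LYP-D3(BJ)/def2-SVP to PBE0-D3(BJ)/def2-TZVP//B3LYP-D3(BJ)/def2-SVP the barrier, counted from the separated molecules, rises by 1.4 kcal/mol; both barriers are in electronic energy in the gas phase. Then comes ωB97M-V/def2-TZVP. From B3LYP-D3(BJ)/def2-SVP to ωB97M-V/def2-TZVP//B3LYP-D3(BJ)/def2-SVP the barrier, counted from the separated molecules, rises by 7.7 kcal/mol; both barriers are in electronic energy in the gas phase. The remaining level is ωB97X-D/def2-TZVP. From B3LYP-D3(BJ)/def2-SVP to ωB97X-D/def2-TZVP//B3LYP-D3(BJ)/def2-SVP the barrier, counted from the separated molecules, rises by 7.9 kcal/mol; both barriers are in electronic energy in the gas phase.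

With those differences written down, the barriers themselves can stand side by side. One set of structures, the saddle point and the minima on both sides as optimised at B3LYP-D3(BJ)/def2-SVP, gives a barrier in electronic energy above the separated molecules in the gas phase of 7.7 kcal/mol at B3LYP-D3(BJ)/def2-SVP, 19.5 kcal/mol at B3LYP/def2-SVP, 9.1 kcal/mol at PBE0-D3(BJ)/def2-TZVP, 15.4 kcal/mol at ωB97M-V/def2-TZVP and 15.6 kcal/mol at ωB97X-D/def2-TZVP.

Now the far end of the path: what separates the two starting molecules from the ring they end up in? The level of the optimisation brings a reaction energy of -40.3 kcal/mol between the separate, relaxed molecules of the two sides, in electronic energy at B3LYP-D3(BJ)/def2-SVP in the gas phase. The first single point, taking the levels in the same order as above, comes to a reaction energy of -30.0 kcal/mol between the separate, relaxed molecules of the two sides, in electronic energy at B3LYP/def2-SVP//B3LYP-D3(BJ)/def2-SVP in the gas phase. The second stands at a reaction energy of -44.3 kcal/mol between the separate, relaxed molecules of the two sides, in electronic energy at PBE0-D3(BJ)/def2-TZVP//B3LYP-D3(BJ)/def2-SVP in the gas phase. The third brings a reaction energy of -43.8 kcal/mol between the separate, relaxed molecules of the two sides, in electronic energy at ωB97M-V/def2-TZVP//B3LYP-D3(BJ)/def2-SVP in the gas phase. The fourth comes to a reaction energy of -42.1 kcal/mol between the separate, relaxed molecules of the two sides, in electronic energy at ωB97X-D/def2-TZVP//B3LYP-D3(BJ)/def2-SVP in the gas phase.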